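The drawn structures are these: `c1(oc2c(cc(c(c2c1C)O)C[CH:5]=[CH2:4])Cl)Cc1ccc(OC)cc1.c1c(ccc(F)c1)[C:8]#[N+:1][O-:2]>>Clc1cc(C[C@H:5]2[O:2][N:1]=[C:8]([CH2:4]2)c2ccc(F)cc2)c(c2c1oc(c2C)Cc1ccc(OC)cc1)O`. The substrate carries an allyl side chain on its fused ring system, with C5 bearing the methylene group next to the ring and C4 as the terminal methylene end. In the fluorophenyl nitrile oxide, C8 is bonded to the fluorophenyl ring and triple-bonded to N1, and N1 is bonded to O2. N1 carries the positive formal charge and O2 the negative one. In the product C4 is bonded to C8 and C5 is bonded to O2. The new ring of the product has five members and holds a carbon-nitrogen double bond.

As drawn, the step is a cycloaddition of a nitrile oxide to a terminal alkene.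

How high should the barrier be? The forecaster had the drawings, the bonds that change, the method and what was asked, but no number. The forecaster judged the alkene to be an ordinary unactivated olefin. It reasoned that the methylene group would insulate the double bond from the ring. It thought that the para fluorine would be a minor perturbation. The barrier should then resemble that of a simple aryl nitrile oxide adding to a small alkene. The forecaster argued that dispersion contact between the large substrate and the fluorophenyl ring should lower the saddle point. It concluded that the barrier should lie somewhat below that of the small model.

How long should the two new bonds be at the saddle point? The forecaster pictured an early transition state. It expected C4-C8 to be the shorter of the two. It reasoned that C8 should have the larger frontier orbital coefficient and that C4 should be unencumbered. It expected the substituent on C5 to keep C5-O2 the longer bond.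

What does the calculation say about the height? Behind the geometries and energies stands OrbMol v2, which is a neural network potential. The potential approximates ωB97M-V with def2-TZVPD. Geometries and energies both include a correction from a small network taught on similar steps at the potential's target DFT level. The scale is gas-phase electronic energy, from the separate molecules. The step has a 6.3 kcal/mol barrier. The blind guess of 8.0 kcal/mol for the barrier was 1.7 kcal/mol too high. The barrier belongs to one initial conformer.

How much energy separates the two sides? The step comes with a -54.4 kcal/mol reaction energy between the separated, relaxed molecules of the two sides.

How far have the bonds changed at the transition state? Bond orders (Wiberg) and charges come from GFN2-xTB. The saddle point shows C4-C8 with a bond order of 0.28 at the saddle point and C5-O2 with a bond order of 0.20. The same structure has C4-C5 with a bond order of 1.67, C8-N1 with a bond order of 2.07 and N1-O2 with a bond order of 1.37.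

Does charge shift between the two molecules? The substrate has given up electron density at the saddle point, and the fluorophenyl nitrile oxide has taken up electron density at the saddle point.

And the distances? The product has a C4-C8 distance of 1.51 Å at the product end and a C5-O2 distance of 1.45 Å at the path's end. Next comes a C4-C8 distance of 2.14 Å at the transition state. The guess of 2.25 Å for C4-C8 proved 0.11 Å too long. The carbon-oxygen bond shows C5-O2 at 2.27 Å in the transition state. The guess of 2.38 Å for C5-O2 lay 0.11 Å too long.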